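One partner, `[NH2+:5]=[CH-:9]`, is drawn with two heavy atoms only: a carbon C9 that carries the formal negative charge and one hydrogen, doubly bonded to a nitrogen N5 that carries the formal positive charge and two hydrogens, one of them H5. The other partner, `C/C=N\[C:3]#[N:4]`, has a cyano group, C3 triply bonded to the terminal N4. C3 hangs on the nitrogen of an imine, and the carbon of that imine bears a methyl group.

In the product `[H]/[N:5]=[CH:9]/[C:3](/N=C\C)=[N:4]\[H]` the two molecules are joined. C3-C9 forms as the new carbon-carbon link. N4-H5 forms on the nitrogen that was the cyano terminus. N5-H5 breaks, which leaves N5 with a single hydrogen. The drawn triple bond between C3 and N4 has become a double bond, so the product holds three imine units in an open chain.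

The drawing leaves several things open. Where do the atoms stand at the reactant end of the path? Where on the path is the top, and how high is it? Does H5 let go of N5 as it binds to N4, or is there a gap between the two events?

Two conventions come in front of the numbers. For the bonds, charges are IAO charges and bond orders are Wiberg bond orders in the IAO basis. For the energies, the level is B3LYP-D3(BJ)/def2-SVP in the gas phase and the energies are given in electronic energy, unless something else is named; a barrier is counted from the complex of the two partners.

What is there to look at near the reactant end? The gap between C9 and the cyano carbon, and the position of H5 between its two nitrogens. The calculation finds that 2% into the stretch of the path in which the bonds change, the electronic energy at B3LYP-D3(BJ)/def2-SVP in the gas phase stands at 7.5 kcal/mol above the complex of the two partners; C3-C9 is 2.50 Å long (bond order 0.12), N4-H5 is 1.83 Å long (0.09), N5-H5 is 1.05 Å long (0.79).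

Where is the top of the path? According to the computed path, the transition state lies at 42% of the stretch of the path in which the bonds change. How high is it? The climb comes out as a barrier of 10.4 kcal/mol in electronic energy above the complex of the two partners at B3LYP-D3(BJ)/def2-SVP in the gas phase. On the same geometries the second method gives a barrier of 11.3 kcal/mol in electronic energy above the complex of the two partners at ωB97M-V/def2-TZVP//B3LYP-D3(BJ)/def2-SVP in the gas phase.

How do the three bonds compare at that top? For the carbon-carbon link and the leaving hydrogen, at the transition state, N5-H5 is less advanced than C3-C9. For the two bonds to H5, N5-H5 and N4-H5 are about equally far along at the transition state.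

The next thing to look at is the stretch beyond the top, and again the same three distances: the link from C9 to C3, and H5 with its two nitrogen neighbours. In the computed path, 49% into the stretch of the path in which the bonds change, the electronic energy at B3LYP-D3(BJ)/def2-SVP in the gas phase stands at 10.0 kcal/mol above the complex of the two partners; C3-C9 is 1.98 Å long (bond order 0.47), N4-H5 is 1.58 Å long (0.25), N5-H5 is 1.14 Å long (0.63).

What remains is the question about the hydrogen. Is its departure from N5 tied to its arrival at N4? The bond orders settle it: along the path N5-H5 and N4-H5 change together.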